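`C[C:5]#[N+:3][O-:4].CO/[CH:7]=[CH:2]\C`

Which carbon of the double bond ends up bonded to O4? I start with the two molecules, `C[C:5]#[N+:3][O-:4]` and `CO/[CH:7]=[CH:2]\C`. In the molecule with the nitrogen, a methyl group stands on C5, C5 is triply bonded to N3, and N3 carries O4. N3 has a formal plus charge and O4 a formal minus charge. In the other molecule, C7 and C2 share a double bond. C7 carries the methoxy group and a hydrogen. C2 carries a methyl group and a hydrogen. The chain C5, N3, O4 has two ends, C5 and O4. Each end must find a new partner, and C7 and C2 are the candidates. A ring closes, and it holds five atoms: C5, N3, O4, C7 and C2.

I see exactly two ways to pair them. On one path C5-C7 forms and O4-C2 forms. The methoxy-bearing carbon lands at carbon, and the product is `CO[C@H]1C(C)=NO[C@H]1C`. The whole change is `C[C:5]#[N+:3][O-:4].CO/[CH:7]=[CH:2]\C>>CO[C@H:7]1[C:5](C)=[N:3][O:4][C@H:2]1C`. On the rival path C5-C2 forms and O4-C7 forms. The methoxy-bearing carbon lands at oxygen, and the product is `CO[C@@H]1ON=C(C)[C@@H]1C`. That change is `C[C:5]#[N+:3][O-:4].CO/[CH:7]=[CH:2]\C>>CO[C@@H:7]1[O:4][N:3]=[C:5](C)[C@@H:2]1C`. On both paths C7-C2 drops to a single bond and C5-N3 drops to a double bond.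

Three things are open. How far has each new bond come at its transition state? How high is each barrier? Which pairing does the calculation favour?

I take the methoxy-bearing carbon at carbon path now. The reacting atoms form a ring of five atoms at its transition state, and the same goes for the rival path. How far have the bonds come? By bond order is meant the Wiberg bond order in the IAO basis, at B3LYP-D3(BJ)/def2-SVP. The optimised saddle point has lengths of 2.16 Å for C5-C7 and 2.34 Å for O4-C2 at the transition state of the methoxy-bearing carbon at carbon path. C5-C7 has covered 32% of the way to its product bond order, and O4-C2 has covered 25% of the way to its product bond order.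

Now I swap the partners: C5 meets C2, and O4 meets C7. This saddle point shows lengths of 2.21 Å for C5-C2 and 2.49 Å for O4-C7 at the transition state of the methoxy-bearing carbon at oxygen path. C5-C2 has covered 30% of the way to its product bond order, and O4-C7 has covered 18% of the way to its product bond order.

I have both structures, and I turn to energies. What follows is electronic energy at ωB97M-V/def2-TZVP on geometries from B3LYP-D3(BJ)/def2-SVP in the gas phase wherever nothing else is named, with each barrier counted from the separated molecules. Set side by side, from the methoxy-bearing carbon at oxygen path to the methoxy-bearing carbon at carbon path the barrier in electronic energy above the separated molecules at ωB97M-V/def2-TZVP//B3LYP-D3(BJ)/def2-SVP in the gas phase goes up by 5.0 kcal/mol, from 12.5 kcal/mol to 17.5 kcal/mol. For the verdict, the methoxy-bearing carbon at oxygen path is favoured over the methoxy-bearing carbon at carbon path, of the paths computed.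

Where do the two saddle points stand between the two sides of the reaction? The transition state is early in both paths.

Next I look at the two products, which differ in what is bonded to O4. How do the two reaction energies compare? The reaction energy in electronic energy between the separate, relaxed molecules of the two sides at ωB97M-V/def2-TZVP//B3LYP-D3(BJ)/def2-SVP in the gas phase on the methoxy-bearing carbon at oxygen path, -54.4 kcal/mol, is lower than that on the methoxy-bearing carbon at carbon path, -46.4 kcal/mol.

One check remains. How do the barriers compare on the method that supplied the geometries? The barrier in electronic energy above the separated molecules at B3LYP-D3(BJ)/def2-SVP in the gas phase on the methoxy-bearing carbon at oxygen path, 7.5 kcal/mol, is lower than that on the methoxy-bearing carbon at carbon path, 13.3 kcal/mol.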